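Step to keep straight: `COC[C@@H:1]1[CH:3]=[C:9](C(F)(F)F)[O:6]1>>COC/[CH:1]=[CH:3]/[C:9](C(F)(F)F)=[O:6]`. On the left, C1 carries a hydrogen and the methoxymethyl group, with the methoxy oxygen one carbon away from C1. C9 carries the trifluoromethyl group and no hydrogen. C3, between them, carries a single hydrogen. O6 is bonded to both C1 and C9, so the drawn ring has four atoms: C1, C3, C9 and O6, with a double bond between C3 and C9.

The step drawn here, read from left to right, is a four-electron ring opening of a 2H-oxete.

Going through the drawing bond by bond: O6-C1 breaks. C9-C3 drops to a single bond. C3-C1 rises to a double bond, and O6-C9 rises to a double bond. On the right there is no ring left, just an open chain, with the trifluoromethyl group on the carbonyl carbon C9 and the methoxymethyl group on the alkene carbon C1.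

The drawing gives no energies. How high is the saddle point on the way out of this ring, and what is the reaction energy? How far do those two numbers differ from one level to the next?

The saddle point and the minima on both sides were optimised at B3LYP-D3(BJ)/def2-SVP in the gas phase; every other level here is a single point on those structures. The level is B3LYP-D3(BJ)/def2-SVP in the gas phase and the energies are given in electronic energy, unless something else is named; a barrier is counted from the reactant at its lowest located minimum.

Opening the ring costs a 22.4 kcal/mol barrier above the reactant at its lowest located minimum, in electronic energy at B3LYP-D3(BJ)/def2-SVP in the gas phase. For the step from end to end, the calculation finds a reaction energy of -28.4 kcal/mol between the reactant and the product, each at its lowest located minimum, in electronic energy at B3LYP-D3(BJ)/def2-SVP in the gas phase.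

Next, on those same structures with the dispersion term left off, the ring opening has a 22.7 kcal/mol barrier above the reactant at its lowest located minimum, in electronic energy at B3LYP/def2-SVP//B3LYP-D3(BJ)/def2-SVP in the gas phase. End to end, the step shows a reaction energy of -28.5 kcal/mol between the reactant and the product, each at its lowest located minimum, in electronic energy at B3LYP/def2-SVP//B3LYP-D3(BJ)/def2-SVP in the gas phase. At B3LYP-D3(BJ)/def2-SVP, in electronic energy, the D3(BJ) dispersion term moves the barrier, counted from the reactant at its lowest located minimum, by 0.3 kcal/mol, which counts as about the same.

One more single point on these structures gives the ring opening a 27.3 kcal/mol barrier above the reactant at its lowest located minimum, in electronic energy at M06-2X/6-311+G(d,p)//B3LYP-D3(BJ)/def2-SVP in the gas phase. The step ends with a reaction energy of -25.5 kcal/mol between the reactant and the product, each at its lowest located minimum, in electronic energy at M06-2X/6-311+G(d,p)//B3LYP-D3(BJ)/def2-SVP in the gas phase. In electronic energy in the gas phase, the change from B3LYP-D3(BJ)/def2-SVP to M06-2X/6-311+G(d,p)//B3LYP-D3(BJ)/def2-SVP raises the barrier, counted from the reactant at its lowest located minimum, by 4.9 kcal/mol.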